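What the forecaster could see: the structures, the bonds that change, the level, the medium and the question. What it could not see: any number of the calculation.

The step as drawn: `C[BH-:9](C)[O+:2]=[C:8](C)c1cccc(Cl)c1>>C[B:9](C)[O:2][C@@H:8](C)c1cccc(Cl)c1`. As drawn, from left to right, this step is a hydride shift from boron to carbon in the Lewis adduct of a borane and a carbonyl compound.

Reading the left side, B9 carries H9 and two methyl groups and is bonded to O2. B9 is drawn with a formal minus charge and O2 with a formal plus charge. O2 has a double bond to C8, and C8 carries a methyl group and a phenyl ring with chlorine in the meta position. On the right side, the former H9 is bonded to C8, B9 keeps its two methyl groups and its bond to O2, and both formal charges are gone. So H9-C8 forms, B9-H9 breaks and C8-O2 drops to a single bond.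

Now the forecaster's reasoning. It thought the coordinated boron would be hydridic and C8 would act as an electrophile. The forecaster pictured H9 moving across a ring of B9, O2, C8 and H9. The forecaster judged the geometry of that ring to be the main source of the barrier. The forecaster reasoned that the meta-chlorophenyl ring would make C8 a slightly better hydride acceptor. It argued that the partial loss of conjugation between that ring and the carbonyl would cost a little. The methyl groups on boron should make the hydride more available. The forecaster concluded that these effects would shift the barrier only modestly, and it committed to one figure for the enthalpy.

For the saddle point, it expected B9-H9 to be stretched and H9-C8 to be still long. Both partial bonds should be substantially formed, in the forecaster's view. The forecaster assumed that the hydride would be held ready next to C8. Both distances should then lie near their midpoint values. The forecaster concluded that the transition state would be central.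

Now the calculation, with the convention for energies set down once: barriers are counted from the reactant at its lowest located minimum; unless something else is named they are given in enthalpy, in the gas phase, at B3LYP-D3(BJ)/def2-TZVP//B3LYP-D3(BJ)/def2-SVP. A look at the surroundings comes next. Going from the gas phase to the SMD (solvation model based on density) continuum model of toluene at B3LYP-D3(BJ)/def2-SVP, in electronic energy, raises the barrier, counted from the reactant at its lowest located minimum, by 1.6 kcal/mol. Going from the gas phase to the SMD (solvation model based on density) continuum model of acetonitrile at B3LYP-D3(BJ)/def2-SVP, in electronic energy, raises the barrier, counted from the reactant at its lowest located minimum, by 2.9 kcal/mol.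

Now the height of the step across the levels: the barrier in enthalpy above the reactant at its lowest located minimum in the gas phase, always with the saddle point and the minima on both sides as optimised at B3LYP-D3(BJ)/def2-SVP, comes to 11.6 kcal/mol at B3LYP-D3(BJ)/def2-SVP, 10.9 kcal/mol at M06-2X/6-31G(d), 9.6 kcal/mol at PBE0-D3(BJ)/def2-TZVP, 10.5 kcal/mol at ωB97M-V/def2-TZVP and 11.3 kcal/mol at B3LYP-D3(BJ)/def2-TZVP. The blind forecast of 12.0 kcal/mol for the barrier in enthalpy above the reactant at its lowest located minimum at B3LYP-D3(BJ)/def2-TZVP//B3LYP-D3(BJ)/def2-SVP in the gas phase lies 0.7 kcal/mol over the calculated value and counts as a hit. For the full step, the calculation has a -36.4 kcal/mol reaction energy in enthalpy between the separate, relaxed molecules of the two sides at B3LYP-D3(BJ)/def2-TZVP//B3LYP-D3(BJ)/def2-SVP in the gas phase.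

Now the geometry. The saddle point has a single imaginary frequency of 311i cm-1. At boron the optimised structures have B9-H9 measuring 1.23 Å at the reactant end of the path and B9-H9 measuring 1.27 Å at the transition state. The forecast of 1.40 Å for B9-H9 is 0.13 Å longer than the calculated value. Over at C8 the optimised structures have H9-C8 measuring 1.10 Å at the product end of the path and H9-C8 measuring 1.93 Å at the transition state. The forecast of 1.45 Å for H9-C8 is 0.48 Å shorter than the calculated value.

Electronic structure needs its definitions. By bond order is meant the Wiberg bond order in the IAO basis, by charge the IAO charge, at B3LYP-D3(BJ)/def2-SVP. Charges come in pairs here, reactant end against saddle point. On the carbon the pair is C8 with a charge of 0.39 e at the reactant end of the path and C8 with a charge of 0.42 e at the transition state. On boron the pair is B9 with a charge of 0.08 e at the reactant end of the path and B9 with a charge of 0.14 e at the transition state. On the moving hydrogen the pair is H9 with a charge of -0.07 e at the reactant end of the path and H9 with a charge of -0.02 e at the transition state.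

The saddle point itself carries an H9-C8 bond order of 0.10 and a B9-H9 bond order of 0.78. Around oxygen the same structure has a C8-O2 bond order of 1.37 and a B9-O2 bond order of 0.52. Looking at the motion across the saddle, H9-C8 makes up 97% of the stretching of the two forming and breaking bonds in the imaginary mode, and B9-H9 makes up 3% of the stretching of the two forming and breaking bonds in the imaginary mode.

That leaves the look of the transition state. Along the path the bonds change in one stage. H9-C8 has covered 10% of the way to its product bond order at the transition state, and B9-H9 has covered 17% of the way to its product bond order. The two forming and breaking bonds have made 14% of their change in bond order on average, with a synchronicity of 0.77 at the transition state. The blind forecast that the transition state would be central does not hold: the saddle point is early.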